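`O=c1o[cH:9][c:2](C(F)(F)F)[cH:4][cH:1]1.O=[N+]([O-])c1ccc([C:6]#[CH:7])cc1>>O=C1O[C@H:9]2[C:2](C(F)(F)F)=[CH:4][C@@H:1]1[C:6](c1ccc([N+](=O)[O-])cc1)=[CH:7]2`

`O=c1o[cH:9][c:2](C(F)(F)F)[cH:4][cH:1]1.CC(C)(C)[C:6]#[CH:7]>>CC(C)(C)[C:6]1=[CH:7][C@H:9]2OC(=O)[C@@H:1]1[CH:4]=[C:2]2C(F)(F)F`

Read from left to right, both reactions drawn here are of one class: each is a Diels-Alder reaction of a 2-pyrone with an alkyne.

Both reactions share one diene: the same pyrone, a six-membered ring of five carbons and one oxygen, with a carbonyl group on the ring carbon beside that oxygen. Going round the ring from the oxygen, the next atoms are C9, C2, C4 and C1, and C1 is bonded to the carbonyl carbon. C9 and C2 are joined by a double bond, as are C4 and C1, and C2 carries a trifluoromethyl group. The other partner in each reaction is an alkyne with the triple bond C6-C7, and C7 bears a hydrogen. In the 4-nitrophenyl member and the tert-butyl member alike, two bonds form, C1-C6 and C9-C7, and no bond breaks. C4-C2 rises to a double bond, C1-C4 drops to a single bond, C2-C9 drops to a single bond, and C6-C7 drops to a double bond. The one group that is changed sits on C6, an atom that gains a bond: in the 4-nitrophenyl member it is a benzene ring with a nitro group on the carbon opposite the link to C6, and in the tert-butyl member it is a carbon bearing three methyl groups. Each product is a bridged bicyclic lactone with C1 and C9 as bridgeheads, linked by the carbonyl carbon and ring oxygen, by C4 and C2, and by C6 and C7.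

One set of geometries, from the gas phase, serves both media; a barrier means, for both members, the height above the separated molecules; no lower barrier is named where the two lie within 1.0 kcal/mol; all barriers here are electronic energies from one level, B3LYP-D3(BJ)/def2-SVP.

The barriers in the gas phase are 15.9 kcal/mol for the 4-nitrophenyl member and 17.1 kcal/mol for the tert-butyl member: the two lie 1.2 kcal/mol apart, and the 4-nitrophenyl member has the lower barrier.

For the 4-nitrophenyl member the barrier in a conductor-like polarizable continuum model of acetonitrile is 16.4 kcal/mol, for the tert-butyl member it is 17.8 kcal/mol; between the two lies a gap of 1.4 kcal/mol, the 4-nitrophenyl member being the lower.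

The barriers move by +0.5 kcal/mol for the 4-nitrophenyl member and by +0.7 kcal/mol for the tert-butyl member between the gas phase and the conductor-like model of acetonitrile; with its sign, as the tert-butyl member's barrier less the 4-nitrophenyl member's, the gap reads +1.2 kcal/mol and then +1.4 kcal/mol: a move of 0.2 kcal/mol.

For the 533 pairs counted in this class, which 315 reactions make up, barriers move by 1.2 kcal/mol in the median, gaps by 0.5 kcal/mol, each taken without its sign; in eight of ten pairs the gap moves by 0.9 kcal/mol at most; of the 344 pairs whose gap is called in the gas phase, the order in the conductor-like model of acetonitrile is the same in 308, the reverse in none and too close to call in 36; this pair is one of those counted.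

When a further pair of the class is taken up, the estimate of the gap in the conductor-like model of acetonitrile is the gap in the gas phase, to within 0.9 kcal/mol in eight cases of ten; against a gap's 0.5 kcal/mol, a barrier's own median move is 1.2 kcal/mol: twice as much or more; what is counted is what the change of medium does to a pair's gap, not the error of the continuum model.

For this pair the gap's move is 0.2 kcal/mol: within the 0.9 kcal/mol that covers eight cases of ten; and the order stands: the lower barrier is the 4-nitrophenyl member's in the gas phase and in the conductor-like model of acetonitrile.

How often such an estimate holds was counted on some computed cases of the class; for further cases it may hold less often.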